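`C=CC[N:5]=[N+:6]=[N-:9].Clc1cccc([C:7]#[CH:4])c1`

An allyl group sits on N5, one end of the azide chain of N5, N6 and N9, and N9 at the other end carries no group. A chlorophenyl ring sits on C7 of the alkyne, with the chlorine meta to that carbon, and C4 at the other end carries only a hydrogen. The step as drawn is `C=CC[N:5]=[N+:6]=[N-:9].Clc1cccc([C:7]#[CH:4])c1>>C=CC[n:5]1[n:6][n:9][c:7](-c2cccc(Cl)c2)[cH:4]1`. Two new bonds must close, N5-C4 and N9-C7. The product holds a ring of five atoms, with the allyl group on one nitrogen and the aryl ring on one carbon.

As drawn, from left to right, this step is a 1,3-dipolar cycloaddition of an azide to an alkyne.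

The forecaster reasoned that bending the azide and the alkyne would cost energy before the new bonds were well formed. It expected the chlorine to lower the barrier only slightly. It assumed that the allyl group would be a spectator. It mistakenly placed the aryl ring beside the allyl-bearing nitrogen and reasoned that this would add a penalty, but the aryl-bearing C7 bonds to N9, not to N5. The forecaster judged that turning the alkyne triple bond and the azide into the triazole ring would be strongly exothermic.

How high is the climb? Energies are given in electronic energy at ωB97M-V/def2-TZVP//B3LYP-D3(BJ)/def2-SVP in the gas phase and a barrier is counted from the separated molecules, unless something else is named. The calculation gives a barrier of 19.8 kcal/mol at ωB97M-V/def2-TZVP//B3LYP-D3(BJ)/def2-SVP in the gas phase, in electronic energy, above the separated molecules. The blind forecast of 26.0 kcal/mol for the barrier in electronic energy above the separated molecules at ωB97M-V/def2-TZVP//B3LYP-D3(BJ)/def2-SVP in the gas phase proved 6.2 kcal/mol too high.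

Now the kind of energy can change while the saddle point stays put. With zero-point energy the count comes to a barrier of 20.4 kcal/mol at ωB97M-V/def2-TZVP//B3LYP-D3(BJ)/def2-SVP in the gas phase, in electronic energy with zero-point energy, above the separated molecules. Enthalpy comes next, with a barrier of 20.1 kcal/mol at ωB97M-V/def2-TZVP//B3LYP-D3(BJ)/def2-SVP in the gas phase, in enthalpy, above the separated molecules. Free energy brings a barrier of 32.7 kcal/mol at ωB97M-V/def2-TZVP//B3LYP-D3(BJ)/def2-SVP in the gas phase, in free energy (harmonic, 1 atm), above the separated molecules. The low modes, handled after Grimme, bring a barrier of 34.0 kcal/mol at ωB97M-V/def2-TZVP//B3LYP-D3(BJ)/def2-SVP in the gas phase, in free energy (low modes after Grimme, 1 atm), above the separated molecules.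

The standard state of a free energy for dissolved molecules is the fixed concentration at which each species is counted, and going from a pressure scale to a molar scale moves that reference. The molar count gives a barrier of 30.9 kcal/mol at ωB97M-V/def2-TZVP//B3LYP-D3(BJ)/def2-SVP in the gas phase, in free energy (harmonic, 1 M), above the separated molecules. With the low modes after Grimme, that count comes to a barrier of 32.1 kcal/mol at ωB97M-V/def2-TZVP//B3LYP-D3(BJ)/def2-SVP in the gas phase, in free energy (low modes after Grimme, 1 M), above the separated molecules.

All of these start from the separated molecules. The other starting point is the minimum where the two partners lie together. From there the saddle point shows a barrier of 23.4 kcal/mol at ωB97M-V/def2-TZVP//B3LYP-D3(BJ)/def2-SVP in the gas phase, in electronic energy, above the complex of the two partners. The same start shows a barrier of 24.9 kcal/mol at ωB97M-V/def2-TZVP//B3LYP-D3(BJ)/def2-SVP in the gas phase, in free energy (low modes after Grimme, 1 M), above the complex of the two partners.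

Last comes where the step leads. The step has a -76.3 kcal/mol reaction energy at ωB97M-V/def2-TZVP//B3LYP-D3(BJ)/def2-SVP in the gas phase, in electronic energy, between the separate, relaxed molecules of the two sides. The blind forecast of -56.0 kcal/mol for the reaction energy in electronic energy between the separate, relaxed molecules of the two sides at ωB97M-V/def2-TZVP//B3LYP-D3(BJ)/def2-SVP in the gas phase proved 20.3 kcal/mol too high. The path has a -72.7 kcal/mol reaction energy at ωB97M-V/def2-TZVP//B3LYP-D3(BJ)/def2-SVP in the gas phase, in electronic energy, between the minima at the two ends of the path. The same path shows a -70.9 kcal/mol reaction energy at B3LYP-D3(BJ)/def2-SVP in the gas phase, in electronic energy, between the minima at the two ends of the path.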